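`N#CC/[CH:2]=[CH:3]/[CH2:8][B:5](Cl)Cl>>N#CC[C@H:2]([CH:3]=[CH2:8])[B:5](Cl)Cl`

`FC(F)(F)O/[CH:2]=[CH:3]/[CH2:8][B:5](Cl)Cl>>FC(F)(F)O[C@@H:2]([CH:3]=[CH2:8])[B:5](Cl)Cl`

Read from left to right, both reactions drawn here are of one class: each is a 1,3-borotropic shift of an allylboron compound.

The cyanomethyl member and the trifluoromethoxy member share one core: a chain of three carbons, C2, C3 and C8, with a double bond drawn between C2 and C3 and with C8 as a methylene carrying boron, B5. In each molecule B5 holds two chlorine atoms, and they stay on it from left to right. In both reactions the bond B5-C2 forms and the bond B5-C8 breaks, so boron ends up at the opposite end of the chain. The drawing also moves the double bond: C3-C2 drops to a single bond and C8-C3 rises to a double bond. The one group that differs sits directly on C2, the atom that takes up boron. In the cyanomethyl member it is a methylene carrying a cyano group, attached to C2 through carbon. In the trifluoromethoxy member it is an oxygen carrying a carbon with three fluorines, attached to C2 through that oxygen. In each product C2 is a stereocentre as drawn, holding one hydrogen, the boron with its two chlorines, the varied group and a vinyl group made up of C3 and C8.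

For either member a barrier is the height above the reactant at its lowest located minimum; each structure is the one optimised in the gas phase, with the solvent model added by a single-point calculation; all barriers here are electronic energies from one level, B3LYP-D3(BJ)/def2-SVP; at 1.0 kcal/mol or less a gap counts as too close to call.

In the gas phase, the cyanomethyl member has a barrier of 24.7 kcal/mol and the trifluoromethoxy member one of 28.2 kcal/mol; the gap is 3.5 kcal/mol, and the lower barrier is the cyanomethyl member's.

In a conductor-like polarizable continuum model of acetonitrile the barrier is 22.1 kcal/mol for the cyanomethyl member and 25.1 kcal/mol for the trifluoromethoxy member: the cyanomethyl member has the lower barrier, by 3.0 kcal/mol.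

With the change of medium the cyanomethyl member's barrier moves by -2.6 kcal/mol and the trifluoromethoxy member's by -3.1 kcal/mol: the gap (the trifluoromethoxy member's barrier less the cyanomethyl member's) goes from +3.5 kcal/mol to +3.0 kcal/mol and so moves by 0.5 kcal/mol.

For the 130 pairs counted in this class, which 95 reactions make up, barriers move by 2.6 kcal/mol in the median, gaps by 0.3 kcal/mol, each taken without its sign; in eight of ten pairs the gap moves by 0.5 kcal/mol at most; 88 of the pairs have a gap that is called in the gas phase: in the conductor-like model of acetonitrile the order is kept in 82 of these, turned round in none and too close to call in 6; this pair is one of those counted.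

Turning to a further pair of the class, the gap in the gas phase stands for the gap in the conductor-like model of acetonitrile, give or take 0.5 kcal/mol in eight cases of ten; against a gap's 0.3 kcal/mol, a barrier's own median move is 2.6 kcal/mol: twice as much or more; these numbers leave aside how near the continuum model comes to the truth.

Worked on this pair: a move of 0.5 kcal/mol, within the allowance of 0.5 kcal/mol; the pair's order holds: the cyanomethyl member has the lower barrier in the gas phase and in the conductor-like model of acetonitrile.

How often such an estimate holds was counted on some computed cases of the class; for further cases it may hold less often.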